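Question: for the addition that joins `C[CH:8]=[C:4]=O` and `[CH2:3]=[CH:7]OCC` into `CCO[C@@H]1CC(=O)[C@H]1C`, how high is the barrier, what lengths do the two new bonds have at the saddle point, and where on the path does that saddle point lie?

The forecaster could see the drawn structures, the list of bonds that change, and the method and medium that were asked for. It could see no energy, no distance and no charge from the calculation. What the drawing shows is this: partner A is `C[CH:8]=[C:4]=O`, which bears C4 and C8, and partner B is `[CH2:3]=[CH:7]OCC`, which bears C3 and C7. The new bonds C4-C3 and C8-C7 form and close a ring of four carbon atoms. C4 stands between the carbonyl oxygen and C8, which bears a methyl group. C7 bears the ethoxy group, and C3 is the methylene end.

The forecaster reasoned that C4 would be the point where a nucleophile attacks. It reasoned that the lone pair of the ethoxy oxygen should push electron density onto C3, and that positive charge would be best supported at C7 next to that oxygen. From the structures one would therefore expect a partly made bond between C4 and C3 at the saddle point. The forecaster pictured C8 and C7 as atoms that would still stand apart there and would close only afterwards. The forecaster judged that the ring would still be open, that charge separation would be partial, and that both partners would stay close to their starting shapes; it concluded that the saddle point should lie early. For the barrier, the forecaster argued that the ethoxy group should support the charge-separated saddle point and that the methyl group would make its partner slightly less reactive.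

Now the calculation, geometry to begin with. The optimised saddle point has a C4-C3 distance of 1.80 Å at the transition state. On this distance: the forecast of 1.85 Å for C4-C3 came out 0.05 Å too long, which counts as a hit. The other pair of atoms shows a C8-C7 distance of 2.74 Å. The forecast of 2.75 Å for C8-C7 came out 0.01 Å too long, which counts as a hit.

The next question is how far the bonds have come, and a convention is needed for it: by bond order is meant the Wiberg bond order in the IAO basis, by charge the IAO charge, at B3LYP-D3(BJ)/def2-SVP. In these terms C4-C3 has covered 58% of the way to its product bond order at the transition state, while C8-C7 has covered 16% of the way to its product bond order. Over both, the two forming bonds have made 37% of their change in bond order on average. As for the place of the saddle point on the path, the blind forecast that the transition state would be early holds: this is an early transition state.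

The height remains. A word on the convention: energies are given in electronic energy at ωB97M-V/def2-TZVP//B3LYP-D3(BJ)/def2-SVP in the gas phase, unless something else is named, and a barrier is counted from the separated molecules. The climb comes out as an 18.9 kcal/mol barrier in electronic energy above the separated molecules at ωB97M-V/def2-TZVP//B3LYP-D3(BJ)/def2-SVP in the gas phase. Set against this number, the blind forecast of 13.0 kcal/mol for the barrier in electronic energy above the separated molecules at ωB97M-V/def2-TZVP//B3LYP-D3(BJ)/def2-SVP in the gas phase came out 5.9 kcal/mol too low.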